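Seeing the reactant `C=[C:4](C)/[N:1]=[C:2](/C)[NH2:7]` and the two products `C[C:2]#[N:1]` and `C=[C:4](C)[NH2:7]`, the forecaster thought at once of a group handed from one nitrogen to the other. The forecaster pictured the isopropenyl group leaving N1 and arriving at N7 while the rest closes up into the nitrile.

What the drawings themselves show is plain enough. In the reactant C4 is bonded to N1, N1 is double-bonded to C2, and C2 carries a methyl group and the amino nitrogen N7. In the products C4 is bonded to N7. Between the two drawings C4-N7 forms, C4-N1 breaks and C2-N7 breaks. The bond between C2 and N1 is drawn double in the reactant and triple in the nitrile. The four reacting atoms C4, N1, C2 and N7 make a ring of four at the transition state.

On the barrier, the forecaster reasoned that swapping two single bonds around so small a ring gives poor orbital overlap, so the cost should be high. The forecaster thought that the lone pair on the amino nitrogen and the conjugated enamine fragment would give some help, so its figure should stay below the worst case. On the look of the transition state, the forecaster judged the two sides to be about equal in stability, since the lost conjugation would be paid back by the strong triple bond. The forecaster concluded that the transition state should be central, with both breaking bonds stretched but not severed. The forecaster expected C2-N7 to be clearly elongated because it has to give way to the nitrile. The forecaster expected C4-N1 to be stretched a little more than that, because the vinyl group would be swinging toward N7.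

Now the geometry of the saddle point. The calculation gives lengths of 1.69 Å for C4-N7 and 1.86 Å for C4-N1 and 1.51 Å for C2-N7 at the transition state. Of the two bonds to C4, C4-N7 at the transition state, 1.69 Å, is shorter than C4-N1, 1.86 Å. Of the two breaking bonds, C2-N7 at the transition state, 1.51 Å, is shorter than C4-N1, 1.86 Å.

Lengths are one measure of a bond and bond orders are another. For what comes next, the bond orders are of Wiberg's kind, in the IAO basis and the charges are IAO charges, at B3LYP-D3(BJ)/def2-SVP on the data set's geometries. The calculation finds a bond order of 0.67 for C4-N7 at the transition state, a bond order of 0.52 for C4-N1 and a bond order of 0.85 for C2-N7. For the bond that becomes the nitrile it gives a bond order of 2.02 for C2-N1. On how far each has changed: C4-N7 stands at 59% of its change in bond order, and C4-N1 stands at 53% of its change in bond order. For the third bond, C2-N7 stands at 28% of its change in bond order. Over the set, the three forming and breaking bonds have made 47% of their change in bond order on average. On the new bond and the bond from C2 to the amino nitrogen: at the transition state, C4-N7 is further along than C2-N7.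

Then the question of how high the saddle point stands. A word on bookkeeping: barriers are counted from the reactant as the data set optimised it on its own; unless something else is named they are given in electronic energy, in the gas phase, at B3LYP-D3/TZVP. The RGD1 data set reports no path followed from this saddle point at a DFT level; it assigned the saddle point to this reaction with a trained classifier; the energies, at B3LYP-D3/TZVP, are the set's own, and the bond orders and charges are ours, at B3LYP-D3(BJ)/def2-SVP on the set's geometries. For the fragmentation the calculation gives a barrier in electronic energy at B3LYP-D3/TZVP in the gas phase (above the reactant as the data set optimised it on its own) that comes to 82.6 kcal/mol. For the balance between the two sides it gives a reaction energy in electronic energy at B3LYP-D3/TZVP in the gas phase (between the molecules of the two sides, each as the data set optimised it on its own) that comes to 10.0 kcal/mol. At this level the calculation puts the separate products further uphill than the forecaster's guess of about equal stability. For the back reaction, nitrile and enamine recombining, it gives a 72.5 kcal/mol reverse barrier in electronic energy at B3LYP-D3/TZVP in the gas phase (above the separate products, each as the data set optimised it on its own).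

That leaves the four items one by one. On the barrier: the blind forecast of 50.0 kcal/mol for the barrier in electronic energy at B3LYP-D3/TZVP in the gas phase (above the reactant as the data set optimised it on its own) was 32.6 kcal/mol too low. On the position of the transition state: the blind forecast that the transition state would be central holds: the transition state is central. On the bond from the vinyl carbon to N1: the blind forecast of 2.00 Å for C4-N1 at the transition state was 0.14 Å too long, which counts as a hit. On the bond from C2 to the amino nitrogen: the forecast of 1.90 Å for C2-N7 was 0.39 Å too long.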